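`c1ccc(CC[C:9]#[CH:5])cc1.Cl[B:8](Cl)[Cl:4]>>Cl[B:8](Cl)/[CH:5]=[C:9](/CCc1ccccc1)[Cl:4]`

`FC(F)C[C:9]#[CH:5].Cl[B:8](Cl)[Cl:4]>>FC(F)C/[C:9](=[CH:5]/[B:8](Cl)Cl)[Cl:4]`

Taken from left to right as drawn, each of the two reactions is a haloboration of an alkyne, boron and the halogen adding to one side over four centres.

The single change from the benzyl member to the difluoromethyl member is one group on the alkyne's side chain: a benzyl group in the benzyl member, a difluoromethyl group in the difluoromethyl member. In each reaction the left-hand side holds two separate molecules, a terminal alkyne and boron trichloride, and the alkyne's triple bond runs between C5 and C9. C5 is the end carbon and bears hydrogen; C9 is the inner carbon and bears the side chain. The right-hand side of each holds one molecule, an alkene. The bond changes are the same for both members. Boron B8 stands on C5 in a new C5-B8 bond, chlorine Cl4 stands on C9 in a new C9-Cl4 bond, and the B8-Cl4 bond is gone, which leaves two chlorines on boron. C5-C9, drawn triple on the left, is drawn double on the right. The changed group sits on neither C5 nor C9, but on an atom next to C9: on both sides of each reaction a methylene carbon stands between it and C9.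

Neither kind of energy has structures of its own: structures and harmonic frequencies are those of B3LYP-D3(BJ)/def2-SVP; both reaction energies are defined alike: the difference between the separate, relaxed molecules of the two sides, with the left-hand side subtracted; only the kind of energy changes; level and medium stay B3LYP-D3(BJ)/def2-SVP and the gas phase; reaction energies are ranked with their signs, the more negative being the lower, and not ranked at 1.0 kcal/mol or less apart; in the free energies the temperature is 298.15 K and each molecule is an ideal gas at 1 atm; both reactions join two molecules into one; the entropy lost with the free motion of two molecules enters only the free energy, with a plus sign.

In electronic energy the benzyl member shows a reaction energy of -25.5 kcal/mol, the difluoromethyl member one of -23.1 kcal/mol: the benzyl member is lower in reaction energy by 2.4 kcal/mol.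

The benzyl member has a reaction energy of -11.7 kcal/mol in free energy, the difluoromethyl member one of -9.6 kcal/mol: a difference of 2.1 kcal/mol, and the benzyl member lies lower.

Run the difluoromethyl member's reaction forwards and the benzyl member's backwards, on paper: the energy of that exchange is the difluoromethyl member's reaction energy less the benzyl member's.

As the kind of energy changes, the benzyl member's reaction energy shifts by +13.8 kcal/mol, the difluoromethyl member's by +13.5 kcal/mol; with its sign, the difference is +2.4 kcal/mol before and +2.1 kcal/mol after the change, 0.3 kcal/mol apart.

The count for this class covers 52 pairs built from 61 reactions: a reaction energy shifts by 14.0 kcal/mol in the median, a difference by 0.4 kcal/mol (sizes only); eight in ten differences change by 0.8 kcal/mol at most; ranking is possible in electronic energy for 28 pairs: in free energy the ranking comes out the same in 25, opposite in none, too close to call in 3; this pair is one of the pairs counted for the class.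

Looking ahead to the next pair of this class, take the difference as it stands in electronic energy and use that value in free energy: eight pairs out of ten stay within 0.8 kcal/mol; the lower member stays the lower in 25 of 28 pairs that can be ranked; one reaction energy alone shifts by 14.0 kcal/mol in the median, at least double the 0.4 kcal/mol of a difference; whether the harmonic treatment is right in itself, these counts do not say.

Held against that rule, this pair's difference changes by 0.3 kcal/mol, within the rule's 0.8 kcal/mol; the ranking is the same both times: the benzyl member lies lower in electronic energy and in free energy.

How often such an estimate holds was counted on some computed cases of the class; for further cases it may hold less often.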